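What happens in the step `C[CH:7](O)[C:1](C)(O)[NH:9][CH2:4]N>>C[C-:1](O)/[NH+:9]=[CH:4]\N.C[CH2:7]O`, and what is its barrier in two kinds of calculation?

Begin with the bonds that have to be made and broken: C7-H4 forms, C1-C7 breaks and C4-H4 breaks. Steps of two public data sets, computed anew, with the same pattern of forming, breaking and order-changing bonds between the same elements make up its class.

Now let us read the reactant, `C[CH:7](O)[C:1](C)(O)[NH:9][CH2:4]N`, slowly, atom by atom. It is one open chain and holds no ring. The chain starts at a methyl group and runs through C7, C1 and N9 to C4, and it ends in an amino group on C4. C7 bears that methyl group, a hydroxyl group and one hydrogen, and it is joined to C1. C1 bears a second methyl group and a second hydroxyl group, and it carries no hydrogen; its other two neighbours are C7 and N9. N9 carries one hydrogen and links C1 to C4. C4 bears the amino group and two hydrogens, and H4 is one of those two.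

Look at where H4 stands on each side of the arrow. It starts on C4 and ends on C7, the carbon that parts from C1. One molecule becomes two. C7 departs in ethanol, `CCO`, where it bears two hydrogens, H4 among them, beside its methyl and hydroxyl groups. The other product, `C[C-:1](O)/[NH+:9]=[CH:4]\N`, is new in three places: C1 carries a formal negative charge beside its methyl and hydroxyl groups, N9 carries a formal positive charge, and a double bond joins N9 to C4, which keeps one hydrogen and its amino group.

On geometries from B3LYP-D3(BJ)/def2-SVP throughout: electronic energies in the gas phase, with barriers from the minimum at the reactant end of the path. The barrier of this step: 78.0 kcal/mol at B3LYP/def2-SVP; 78.3 kcal/mol at B3LYP-D3(BJ)/def2-SVP; the move, +0.3 kcal/mol. In its class, 79 steps computed alike, the same change comes to -0.2 kcal/mol in the median and to between -0.6 kcal/mol and +0.7 kcal/mol in eight of ten: this step lies inside that span. Between B3LYP/def2-SVP and B3LYP-D3(BJ)/def2-SVP the class's median move is small, -0.2 kcal/mol: on a next step of this class computed alike it is the allowance that counts: 0.9 kcal/mol around the barrier at B3LYP/def2-SVP with the median added, as in eight of ten or more of these steps. For this step the sum is 77.8 kcal/mol and the barrier at B3LYP-D3(BJ)/def2-SVP 78.3 kcal/mol: 0.5 kcal/mol apart, within the allowance; with nothing added the two barriers lie 0.3 kcal/mol apart; this step is one of the 79 steps counted. B3LYP-D3(BJ)/def2-SVP puts this step's barrier too low: on the same geometries ωB97M-V/def2-TZVP gives 90.6 kcal/mol.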